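In `O=[c:9]1[o:5][c:8](-c2ccc(-c3ccccc3Cl)cc2)[n:6][s:1]1>>O=[C:9]=[O:5].Clc1ccccc1-c1ccc([C:8]#[N+:6][S-:1])cc1`, a carbonyl group and a biaryl group sit on the ring that reacts. As drawn, from left to right, this step is a loss of carbon dioxide from a 1,3,4-oxathiazol-2-one to a nitrile sulfide. The reactant `O=[c:9]1[o:5][c:8](-c2ccc(-c3ccccc3Cl)cc2)[n:6][s:1]1` is a five-membered heterocycle, and its ring runs S1, C9, O5, C8, N6 and back to S1. C9 lies between S1 and O5 and carries the exocyclic carbonyl oxygen, so this carbon is bonded to three heteroatoms and bears no hydrogen. C8 lies between O5 and N6 and carries the one substituent of the ring, a benzene ring. That benzene ring is para-disubstituted: opposite its link to C8 stands a second benzene ring, and this outer ring holds a chlorine atom ortho to the bond between the two rings. N6 and S1 carry no substituent and are joined to each other by a ring bond that stays in place. The reactant is drawn with no formal charges. Two ring bonds break, C8-O5 and S1-C9, and no new sigma bond forms as drawn. Cutting these two bonds divides the ring into a two-atom fragment, C9 and O5, and a three-atom fragment, C8, N6 and S1. The first fragment is carbon dioxide, `O=[C:9]=[O:5]`, in which C9-O5 rises to a double bond. The second is `Clc1ccccc1-c1ccc([C:8]#[N+:6][S-:1])cc1`, where C8-N6 is drawn as a triple bond, N6 carries a formal positive charge, and S1, terminal and bound to N6 alone, carries a formal negative charge. The biaryl group and its chlorine take part in no bond change. On geometries from B3LYP-D3(BJ)/def2-SVP throughout: electronic energies in the gas phase, with barriers from the reactant at its lowest located minimum. This step's barrier is 33.8 kcal/mol at B3LYP/def2-SVP and 33.7 kcal/mol at B3LYP-D3(BJ)/def2-SVP: it moves by -0.1 kcal/mol. Of its class 97 steps are computed alike: for them that move has a median of -0.2 kcal/mol, and eight of ten lie between -0.4 kcal/mol and -0.1 kcal/mol: this step lies at the upper edge of that span. The class's median move, -0.2 kcal/mol, is small: what counts on a next step of this class computed alike is the allowance: the barrier at B3LYP/def2-SVP with the median added came within 0.2 kcal/mol of the barrier at B3LYP-D3(BJ)/def2-SVP in eight of ten or more of these steps. Tried on this step: 33.6 kcal/mol expected, 33.7 kcal/mol found at B3LYP-D3(BJ)/def2-SVP: off by 0.1 kcal/mol, inside the allowance. This step's barrier is better taken from ωB97M-V/def2-TZVP, which on the same geometries gives 41.4 kcal/mol.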